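`CC(=O)OC[C:3]1=[CH:4][C@H:5](C)[O:9]1`

The reactant is a four-membered ring of three carbons and one oxygen, with one carbon-carbon double bond inside the ring. C3 carries an acetoxymethyl group, so the ester stands one methylene away from the ring. C4 carries a single hydrogen. C5 carries a methyl group and a hydrogen and is the stereocentre of the molecule as drawn. The double bond joins C3 and C4, so O9 is bonded on one side to an alkene carbon and on the other to the saturated carbon C5. The reaction as drawn is `CC(=O)OC[C:3]1=[CH:4][C@H:5](C)[O:9]1>>CC(=O)OC[C:3](/[CH:4]=[CH:5]/C)=[O:9]`. As drawn, from left to right, this step is a four-electron ring opening of a 2H-oxete.

Comparing the two sides gives the list of bonds that change. O9-C5 breaks. O9-C3 rises to a double bond, C4-C5 rises to a double bond, and C3-C4 drops to a single bond. On the right-hand side the ring is gone: C3 is a ketone carbon bearing the acetoxymethyl group, and C4 and C5 are joined by a trans double bond that ends in the methyl group. The acetoxymethyl group is the same on both sides.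

Open from these structures are the height of the barrier, the place of the transition state on the path and the state of O9-C5 along it. Following the path from the reactant end calls for energies and bond orders. What follows is electronic energy at B3LYP-D3(BJ)/def2-SVP in the gas phase wherever nothing else is named, with each barrier counted from the minimum at the reactant end of the path. Bond orders are Wiberg bond orders in the IAO basis and charges are IAO charges.

Where does O9-C5 stand on the climb? At 23% of the stretch of the path in which the bonds change the electronic energy at B3LYP-D3(BJ)/def2-SVP in the gas phase is 17.1 kcal/mol above the minimum at the reactant end of the path, with O9-C5 at 1.76 Å (bond order 0.76).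

How high is the barrier of the step? The calculation finds a barrier in electronic energy above the minimum at the reactant end of the path at B3LYP-D3(BJ)/def2-SVP in the gas phase that comes to 22.1 kcal/mol. Beside it stands a barrier in electronic energy above the minimum at the reactant end of the path at ωB97M-V/def2-TZVP//B3LYP-D3(BJ)/def2-SVP in the gas phase that comes to 24.6 kcal/mol.

Where does the transition state lie? The transition state comes at 51% of the stretch of the path in which the bonds change. Judged by how far the bond changes have come, the transition state is central.

How many stages does the path have? The path has a single stage.

At what place in the stretch does O9-C5 pass the middle of its change? O9-C5 is half changed at 54% of the stretch of the path in which the bonds change.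

What remains of O9-C5 past the transition state? At 93% of the stretch of the path in which the bonds change the electronic energy at B3LYP-D3(BJ)/def2-SVP in the gas phase is 10.7 kcal/mol above the minimum at the reactant end of the path, with O9-C5 at 2.24 Å (bond order 0.14). At 93% of that stretch the path is not yet at its end: the energy there lies 39.1 kcal/mol above the minimum at the product end of the path. The step as a whole carries a reaction energy in electronic energy between the minima at the two ends of the path at B3LYP-D3(BJ)/def2-SVP in the gas phase that comes to -28.4 kcal/mol.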